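`Fc1c(F)c(F)c([C:1]2=[CH:2][CH2:4][CH:5]=[CH:8][CH2:10]2)c(F)c1F>>Fc1c(F)c(F)c(-[c:1]2[cH:2][cH:4][cH:5][cH:8][cH:10]2)c(F)c1F.[H][H]`

`F[C:1]1=[CH:2][CH2:4][CH:5]=[CH:8][CH2:10]1>>F[c:1]1[cH:2][cH:4][cH:5][cH:8][cH:10]1.[H][H]`

One class holds both reactions shown: taken from left to right as drawn, either one is a loss of dihydrogen from a cyclohexa-1,4-diene to an arene.

One group separates the two structures: on C1 the pentafluorophenyl member carries a pentafluorophenyl ring, and the fluoro member carries a fluorine atom. On the left-hand side of each reaction stands a six-membered carbon ring with C2-C1 and C8-C5 as its double bonds and with methylene carbons at C4 and C10. On the right-hand side stand two molecules: dihydrogen and an arene, which is a benzene ring bearing the pentafluorophenyl ring in the pentafluorophenyl member and fluorobenzene in the fluoro member. In both members H4-H10 forms, while H4-C4 and C10-H10 break. Within the six-membered ring, C4-C2, C4-C5, C1-C10 and C10-C8 are drawn single on the left-hand side and gain double-bond character on the right-hand side. C2-C1 and C8-C5 are no longer localised double bonds there, as all six ring bonds belong to the arene. On the left-hand side the changed group stands on C1, an atom that holds neither H4 nor H10. C1 is next to C10, which holds H10, and C2 lies between C1 and C4, which holds H4. On the right-hand side the group stands on the same atom, C1, now a ring carbon of the arene.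

The reaction energies compared are electronic ones, for the gas phase; reactants and products keep the structures optimised at B3LYP-D3(BJ)/def2-SVP, at whichever level their energy is computed; one definition serves both members: right-hand side less left-hand side, taken between the separate, relaxed molecules of the two sides; lower means further towards the negative; at 1.0 kcal/mol or less apart, two reaction energies are too close to call.

Taken at M06-2X/def2-TZVP, the reaction energy is -0.2 kcal/mol in the pentafluorophenyl member's case and 1.1 kcal/mol in the fluoro member's, so that the pentafluorophenyl member lies 1.3 kcal/mol lower.

At ωB97M-V/def2-TZVP the reaction energy of the pentafluorophenyl member is 1.4 kcal/mol and that of the fluoro member 2.4 kcal/mol: too close to call, the difference being 1.0 kcal/mol.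

The difference, the fluoro member's reaction energy less the pentafluorophenyl member's, is what a formal exchange would cost or give: the fluoro member's reaction forwards together with the pentafluorophenyl member's backwards.

The shifts from M06-2X/def2-TZVP to ωB97M-V/def2-TZVP are +1.6 kcal/mol (the pentafluorophenyl member) and +1.3 kcal/mol (the fluoro member); the difference reads +1.3 kcal/mol at M06-2X/def2-TZVP and +1.0 kcal/mol at ωB97M-V/def2-TZVP and so changes by 0.3 kcal/mol.

From 71 reactions of this class 107 pairs were formed and counted: this change of level shifts a reaction energy by 1.5 kcal/mol and the difference within a pair by 0.1 kcal/mol, median sizes; in eight pairs out of ten the difference changes by at most 0.2 kcal/mol; ranking is possible at M06-2X/def2-TZVP for 45 pairs: at ωB97M-V/def2-TZVP the ranking comes out the same in 43, opposite in none, too close to call in 2; this pair is one of the pairs counted for the class.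

For one more pair from the class, carry the difference at M06-2X/def2-TZVP over unchanged; eight times out of ten the difference at ωB97M-V/def2-TZVP lies within 0.2 kcal/mol of that; the lower member stays the lower in 43 of 45 pairs that can be ranked; one reaction energy alone shifts by 1.5 kcal/mol in the median, at least double the 0.1 kcal/mol of a difference; whether either level is right in itself, these counts do not say.

Held against that rule, this pair's difference changes by 0.3 kcal/mol, outside the rule's 0.2 kcal/mol; the ranking that can be given at M06-2X/def2-TZVP, with the pentafluorophenyl member lower, is too close to call at ωB97M-V/def2-TZVP.

How often such an estimate holds was counted on some computed cases of the class; for further cases it may hold less often.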